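The forecaster could see the drawn structures, `CC(C)C[C:4]([CH2:8][O:3][CH:6]=[CH2:1])=[CH2:9]` and `CC(C)C[C:4](=[CH2:8])[CH2:9][CH2:1][CH:6]=[O:3]`, the list of bonds that change, and the boat shape of the ring of six reacting atoms. It could see no energy, no distance and no bond order.

What do the structures alone say? O3 joins a vinyl group, C6 and C1, to an allyl unit made of C8, C4 and C9. An isobutyl group sits on C4. C1-C9 forms and O3-C8 breaks. C6-O3 rises to a double bond, as does C8-C4. C1-C6 drops to a single bond, and C4-C9 does likewise.

How did the forecaster reason toward the geometry? It reasoned that the new carbon-carbon contact would still be long at the saddle point and that the carbon-oxygen bond would already be stretched. It thought that the boat arrangement would bring the two carbon ends somewhat closer. The forecaster judged that the saddle point should sit roughly midway between the two sides.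

How did it reach a barrier? The forecaster expected the boat to cost extra energy on top of an ordinary barrier for this kind of rearrangement. It thought that the isobutyl group on C4 should change little.

Now to the optimised saddle point, beginning with the new bond. The calculation finds C1-C9 measuring 2.40 Å at the transition state, and the same contact ends as C1-C9 measuring 1.55 Å at the product end of the path. On this distance, the blind forecast of 2.25 Å for C1-C9 at the transition state is 0.15 Å shorter than the calculated value and counts as a hit.

What of the ether bond? It starts as O3-C8 measuring 1.42 Å at the reactant end of the path, and the saddle point has O3-C8 measuring 1.94 Å at the transition state. The forecast of 1.92 Å for O3-C8 is 0.02 Å shorter than the calculated value and counts as a hit.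

How far has each bond come? A word on the measures is needed here: the bond orders are of Wiberg's kind, in the IAO basis and the charges are IAO charges, at B3LYP-D3(BJ)/def2-SVP. By that count the saddle point shows C1-C9 with a bond order of 0.30 at the transition state and O3-C8 with a bond order of 0.42. The four bonds of the frame appear as C6-O3 with a bond order of 1.40 and C8-C4 with a bond order of 1.36, then as C1-C6 with a bond order of 1.52 and C4-C9 with a bond order of 1.51. Expressed as progress, C1-C9 stands at 31% of its change in bond order, while O3-C8 stands at 56% of its change in bond order. In the mean, on average the two forming and breaking bonds stand at 43% of their change in bond order. As to where the saddle point lies between the two sides, the blind forecast that the transition state would be central holds: the transition state is central.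

What does the oxygen carry along the way? The computed charges give O3 with a charge of -0.33 e at the reactant end of the path and then O3 with a charge of -0.42 e at the transition state.

How high is the climb, and where does the path end? For the energies, the level is ωB97M-V/def2-TZVP//B3LYP-D3(BJ)/def2-SVP in the gas phase and the energies are given in electronic energy, unless something else is named; a barrier is counted from the reactant at its lowest located minimum. This step's numbers are for its boat transition state, which lies above the chair. The rearrangement closes with a reaction energy in electronic energy between the separate, relaxed molecules of the two sides at ωB97M-V/def2-TZVP//B3LYP-D3(BJ)/def2-SVP in the gas phase that comes to -17.6 kcal/mol. A continuum of acetonitrile was tried as well: going from the gas phase to a conductor-like polarizable continuum model of acetonitrile at B3LYP-D3(BJ)/def2-SVP, in electronic energy, lowers the barrier, counted from the reactant at its lowest located minimum, by 1.2 kcal/mol. Among the other functionals, the saddle point stands at a barrier of 31.9 kcal/mol in electronic energy above the reactant at its lowest located minimum at B3LYP-D3(BJ)/def2-SVP in the gas phase. A further one gives a barrier of 37.8 kcal/mol in electronic energy above the reactant at its lowest located minimum at M06-2X/6-311+G(d,p)//B3LYP-D3(BJ)/def2-SVP in the gas phase. The reference value is a barrier of 37.2 kcal/mol in electronic energy above the reactant at its lowest located minimum at ωB97M-V/def2-TZVP//B3LYP-D3(BJ)/def2-SVP in the gas phase. Against that value, the blind forecast of 34.0 kcal/mol for the barrier in electronic energy above the reactant at its lowest located minimum at ωB97M-V/def2-TZVP//B3LYP-D3(BJ)/def2-SVP in the gas phase lies 3.2 kcal/mol under the calculated value.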